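`C/C(OC(C)(C)C)=[C:2]1/[CH2:9][C:7](=O)[O:3]1`

On the alkene carbon next to C2 sit a methyl group and a tert-butoxy group, as drawn in `C/C(OC(C)(C)C)=[C:2]1/[CH2:9][C:7](=O)[O:3]1>>CC(OC(C)(C)C)=[C:2]=[O:3].O=[C:7]=[CH2:9]`. The step drawn here, read from left to right, is a [2+2] cycloreversion of a 4-alkylidene beta-lactone to two ketenes. The ring of the reactant has four members: C2, C9, C7 and O3. C2 carries no hydrogen: it is bonded to C9 and O3 and joined by a double bond to the carbon outside the ring that bears the methyl and tert-butoxy groups. C9 is a methylene carbon with two hydrogens, and it links C2 to C7. C7 is the carbonyl carbon of the lactone, with a double bond to an oxygen outside the ring and single bonds to C9 and O3. O3 is the ring oxygen, bonded to C7 on one side and to C2 on the other. The reactant is a single neutral molecule with no formal charge on any atom. The bond C9-C2 breaks, and C7-O3 breaks in the same step. These two ring bonds share no atom, so the ring divides into two fragments of two ring atoms each: C2 with O3, and C9 with C7. The two ring bonds that remain each link the atoms of one fragment: C9-C7 rises to a double bond, and O3-C2 rises to a double bond. As drawn, the methyl and tert-butoxy groups change none of their bonds, and the same holds for the carbonyl oxygen on C7. New in `CC(=[C:2]=[O:3])OC(C)(C)C` is the double bond from C2 to O3, which stands beside the double bond that C2 had in the reactant. New in `[CH2:9]=[C:7]=O` is the double bond from C7 to C9, so that C7 now bears two double bonds and C9 is a methylene end. In this class one molecule passes through the saddle point; level, geometries and harmonic frequencies: B3LYP-D3(BJ)/def2-SVP; an ideal gas, 298.15 K, 1 atm; barriers count from the reactant at its lowest located minimum. A Gibbs free energy of activation adds to the electronic barrier the changes in zero-point energy, thermal enthalpy and, times minus the temperature, entropy. A correction of -2.8 kcal/mol leads from 48.3 kcal/mol in electronic energy to 45.5 kcal/mol in free energy. By itself the entropy term is -0.3 kcal/mol: on one molecule's way to the saddle point, translation and nearly all rotation stay as they were. Four in five of 55 counted reactions of the class show a correction from -3.7 kcal/mol to -2.8 kcal/mol, median -3.2 kcal/mol; here it lies at the upper end of that range. Among these reactions a correction of -3.2 kcal/mol brought the electronic barrier to the one in free energy, within a margin of 0.5 kcal/mol, in at least four cases in five. What the median correction gives here, 45.1 kcal/mol, misses the computed 45.5 kcal/mol by 0.4 kcal/mol: inside the margin.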